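What can be read off the drawings alone? One partner is the imine `[NH:3]=[CH2:1]`, whose carbon C1 bears only hydrogens and whose nitrogen N3 bears one hydrogen. The other is the allene `C=[C:2]=[CH:4][CH:9](N)N`. Its central carbon is C2, next to it stands C4, and C4 is joined to C9, which carries two amino groups and the hydrogen H9. The product is `C=[C:2]([CH:4]=[C:9](N)N)[CH2:1][NH2:3]`. Comparing the two sides, C1-C2 forms, N3-H9 forms, and C9-H9 breaks. Within the skeleton, C2-C4 drops to a single bond, C9-C4 rises to a double bond, and C1-N3 drops to a single bond. The reacting atoms C1, C2, C4, C9, H9 and N3 make up a ring of six.

What would one say with no numbers at hand? The forecaster reasoned that a cyclic arrangement of six atoms should pass through a single transition state, with no intermediate expected along the way. It reasoned that the two amino groups on C9 would push electron density into the allene (a mistake, since C9 is saturated in the reactant and keeps their lone pairs out of conjugation with the allene), and that the imine carbon would be the electrophilic end. The forecaster thought that the nitrogen would become a strong base only once it had taken up charge. The carbon-carbon bond was therefore expected to change ahead of the loss of the hydrogen from C9. The forecaster judged that the amino groups should ease the barrier, while the distortion of the linear allene should keep it up. The transition state was expected near the middle of the path.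

Before any of this can be tested, the conventions have to be fixed: what follows is electronic energy at B3LYP-D3(BJ)/def2-SVP in the gas phase wherever nothing else is named, with each barrier counted from the complex of the two partners. Also, bond orders are Wiberg bond orders in the IAO basis.

Where do the atoms stand at the reactant end? The calculation gives that at 1% of the stretch of the path in which the bonds change the electronic energy at B3LYP-D3(BJ)/def2-SVP in the gas phase is 8.8 kcal/mol above the complex of the two partners, with C1-C2 at 2.79 Å (bond order 0.03), N3-H9 at 1.90 Å (0.06), C9-H9 at 1.10 Å (0.86). What remains to be asked is where the same three bonds stand at the product end. There, at 96% of that stretch the energy is -14.0 kcal/mol, with C1-C2 at 1.74 Å (bond order 0.88), N3-H9 at 1.02 Å (0.90), C9-H9 at 1.97 Å (0.03).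

How many stages lie between these two points? On the shape of the path: the blind forecast that the path would run in one stage holds: the path runs in one stage. Where is the top? By the calculation, the transition state comes at 55% of the stretch of the path in which the bonds change. On its position: the blind forecast that the transition state would be central holds: judged by how far the bond changes have come, the transition state is central.

Which of the bonds goes ahead of the others? By the calculation, C1-C2 reaches half of its change at 61% of the stretch of the path in which the bonds change, while C9-H9 reaches half of its change at 56% of that stretch. On the sequence: the blind forecast that C1-C2 would change before C9-H9 along the path stays open: the calculation does not settle it.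

How high is the top? The calculation gives a 26.9 kcal/mol barrier in electronic energy above the complex of the two partners at B3LYP-D3(BJ)/def2-SVP in the gas phase. Energies on the same geometries give a 33.8 kcal/mol barrier in electronic energy above the complex of the two partners at ωB97M-V/def2-TZVP//B3LYP-D3(BJ)/def2-SVP in the gas phase. On the height: the blind forecast of 20.0 kcal/mol for the barrier in electronic energy above the complex of the two partners at B3LYP-D3(BJ)/def2-SVP in the gas phase came out 6.9 kcal/mol too low.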